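`C=[C:8]1[C:9](=O)[NH:5][C:4]1=C`

Notes to self on the four-ring cleavage. The ring in which the bonds change is C4, C8, C9 and N5; at the saddle point these reacting atoms form a ring of four atoms. The starting material is `C=[C:8]1[C:9](=O)[NH:5][C:4]1=C`. In it C8 is bonded to C9 and to C4, N5 is bonded to C9 and to C4, C9 carries the carbonyl oxygen, and C4 and C8 each carry a methylene group outside the ring. The whole step is `C=[C:8]1[C:9](=O)[NH:5][C:4]1=C>>C=[C:8]=[C:9]=O.C=[C:4]=[NH:5]`.

Reading the two sides against each other: C4-C8 breaks and N5-C9 breaks. These two bonds lie opposite each other, so the ring splits into two pieces. C8 and C9 stay joined and leave as `C=[C:8]=[C:9]=O`; C4 and N5 stay joined and leave as `C=[C:4]=[NH:5]`. C9-C8 rises to a double bond. N5-C4 rises to a double bond as well. Both fragments end up as chains of cumulated double bonds, each keeping its own methylene end.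

Questions to keep open while reading on. How high is the climb for cutting two ring bonds in one step? How much does that number move when the level changes while the structures stay put? What does the dispersion term do to it?

Convention for everything below: what follows is electronic energy at B3LYP-D3(BJ)/def2-SVP in the gas phase wherever nothing else is named, with each barrier counted from the minimum at the reactant end of the path. The saddle point and the minima on both sides were optimised at that level, and the other levels are single points on those structures.

Starting with the geometry's own level, the calculation gives a 77.9 kcal/mol barrier in electronic energy above the minimum at the reactant end of the path at B3LYP-D3(BJ)/def2-SVP in the gas phase. For the products it gives a reaction energy of 55.9 kcal/mol in electronic energy between the minima at the two ends of the path at B3LYP-D3(BJ)/def2-SVP in the gas phase.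

Same functional with the dispersion term taken off: the calculation gives a 77.4 kcal/mol barrier in electronic energy above the minimum at the reactant end of the path at B3LYP/def2-SVP//B3LYP-D3(BJ)/def2-SVP in the gas phase. On the term itself, at B3LYP-D3(BJ)/def2-SVP, in electronic energy, the D3(BJ) dispersion term moves the barrier, counted from the minimum at the reactant end of the path, by 0.5 kcal/mol, which counts as about the same.

Next functional, and the second basis set with it: the calculation gives a 79.1 kcal/mol barrier in electronic energy above the minimum at the reactant end of the path at M06-2X/def2-TZVP//B3LYP-D3(BJ)/def2-SVP in the gas phase. Against the starting value, going from B3LYP-D3(BJ)/def2-SVP to M06-2X/def2-TZVP//B3LYP-D3(BJ)/def2-SVP, in electronic energy in the gas phase, raises the barrier, counted from the minimum at the reactant end of the path, by 1.2 kcal/mol. The products there come with a reaction energy of 53.9 kcal/mol in electronic energy between the minima at the two ends of the path at M06-2X/def2-TZVP//B3LYP-D3(BJ)/def2-SVP in the gas phase.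

Third functional, same basis set as the one just used: the calculation gives an 80.5 kcal/mol barrier in electronic energy above the minimum at the reactant end of the path at ωB97M-V/def2-TZVP//B3LYP-D3(BJ)/def2-SVP in the gas phase. The products come with a reaction energy of 56.2 kcal/mol in electronic energy between the minima at the two ends of the path at ωB97M-V/def2-TZVP//B3LYP-D3(BJ)/def2-SVP in the gas phase. As for the shift, going from B3LYP-D3(BJ)/def2-SVP to ωB97M-V/def2-TZVP//B3LYP-D3(BJ)/def2-SVP, in electronic energy in the gas phase, raises the barrier, counted from the minimum at the reactant end of the path, by 2.7 kcal/mol.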